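Two drawings go on the board: `O[C@H]1[C@@H]2[N:2]3[C@H:8]1[CH2:6][C@H:12]23>>O[C@@H]([C@@H]1[N:2]=[CH:12]1)[CH:8]=[CH2:6]` is the first reaction, and `[H]/N=[CH:10]/[CH:4]=C.[H]/N=[C:7](\C)[NH2:5]>>[H]/N=[C:7](\C)[CH:4]=C.[H]/N=[CH:10]/[NH2:5]` is the second reaction. Of the opening of a hydroxyl-bearing nitrogen cage to a vinyl group and a small ring with a carbon-nitrogen double bond, and the exchange of a vinyl group and an amino group between an imine and an amidine, which one has the higher barrier, in electronic energy and in free energy?

We walk round the cage atom by atom. The reactant `O[C@H]1[C@@H]2[N:2]3[C@H:8]1[CH2:6][C@H:12]23` has seven heavy atoms: six in the cage and the oxygen of a hydroxyl group. N2 carries three ring bonds, to C8, to C12 and to an unlabelled carbon. C12 is joined to N2, to C6 and to that same unlabelled carbon, so N2, C12 and the unlabelled carbon make a three-membered ring. C6 is the one methylene of the cage, and it links C8 to C12. N2, C8, C6 and C12 therefore make a four-membered ring as drawn. The hydroxyl group stands on a further unlabelled carbon, bonded to C8 and to the unlabelled carbon of the three-membered ring; with N2, these atoms close a second four-membered ring.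

What happens across the arrow? C12-C6 breaks, and C8-N2 breaks. Both bonds belong to the four-membered ring that holds N2, C8, C6 and C12. The other two sides of that ring are C6-C8 and C12-N2: C6-C8 rises to a double bond, and C12-N2 rises to a double bond. The ring of four comes apart into two double bonds, one between two carbons and one between carbon and nitrogen. At the end we have something the cage did not have: a terminal vinyl group made of C8 and C6, with C6 now a methylene end. The three-membered ring of N2, C12 and the unlabelled carbon is still there, and it now holds a double bond. The hydroxyl-bearing carbon links the vinyl group to that ring. The product `O[C@@H]([C@@H]1[N:2]=[CH:12]1)[CH:8]=[CH2:6]` has the same atoms as the cage: one molecule goes in and one comes out.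

Now the second reaction. The imine `[H]/N=[CH:10]/[CH:4]=C` is a short open chain: a terminal vinyl group whose inner carbon C4 is bonded to C10, and C10 carries an imine nitrogen with its hydrogen. The amidine `[H]/N=[C:7](\C)[NH2:5]` has C7 at its centre, bearing a methyl group, an imine nitrogen with its hydrogen, and the amino nitrogen N5. One bond goes in each molecule: C10-C4 breaks in the imine, and C7-N5 breaks in the amidine. C7-C4 forms, and N5-C10 forms. The atoms C7, C4, C10 and N5 are the ring of four at the saddle point. The vinyl group has moved from C10 to C7, and the amino group has moved from C7 to C10. The product `[H]/N=[C:7](\C)[CH:4]=C` keeps the methyl group and the imine nitrogen on C7 and has the vinyl group where N5 stood. The product `[H]/N=[CH:10]/[NH2:5]` is an amidine again, with C10 bearing its hydrogen, its imine nitrogen and N5. An imine and an amidine go in; an imine and an amidine come out. Each carbon-nitrogen double bond stays on the carbon that had it.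

Side by side, both drawings hold a ring of four reacting atoms, and in each, two bonds break. In the first reaction those four atoms are already a ring in the starting cage, and it comes apart into two double bonds within one molecule. In the second reaction the ring of four is made from atoms of two molecules, and it opens to two molecules again, each group on a new carbon. The first reaction has a compact polycyclic framework, a hydroxyl group and a single nitrogen. The second has open chains, a methyl group and three nitrogens.

Taking stock of what goes in and which atoms take part, the second reaction starts from two molecules, the first reaction from one; in neither is a hydrogen among the atoms whose bonds form or break.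

The first reaction's barriers are counted from the minimum at the reactant end of the path, the second's from the separated molecules; all stand at ωB97M-V/def2-TZVP on geometries from B3LYP-D3(BJ)/def2-SVP in the gas phase. Temperature 298.15 K; zero-point and thermal terms from a frequency calculation at B3LYP-D3(BJ)/def2-SVP.

The first reaction's barrier in kcal/mol: electronic energy 79.1; with zero-point energy 75.2; enthalpy 75.7; free energy (harmonic, 1 atm) 74.8; free energy (low modes after Grimme, 1 M) 74.8.

From electronic energy to free energy, the second reaction's barrier in kcal/mol reads 82.9 (electronic energy), 83.5 (zero-point energy added), 82.5 (enthalpy), 96.5 (free energy, harmonic, 1 atm), 94.6 (free energy, low modes after Grimme, 1 M).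

At 298.15 K a move of the standard state from 1 atm to 1 M takes 1.9 kcal/mol (RT ln 24.46) off a free-energy barrier where two molecules become one saddle point, as in the second reaction; where one species goes in, as in the first reaction, it changes nothing. What is left of the last step once the standard state is set aside, 0.0 in the first reaction and 0.0 kcal/mol in the second, is the low modes' treatment after Grimme.

Beside the cage opening we place the group exchange, and with zero-point energy the first reaction's barrier changes by -3.9 and the second reaction's by +0.6 kcal/mol: the lower step, by 4.5 kcal/mol, is the first reaction's. Our cage and our imine and amidine now stand side by side in the calculation, and the second reaction's barrier is the higher in both: by 3.8 kcal/mol in electronic energy and by 19.8 kcal/mol in free energy (low modes after Grimme, 1 M), a gap wider by 16.0 kcal/mol. The drawings are still on the board: one molecule shedding two ring bonds, two molecules trading a vinyl group for an amino group.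

The gap between the two barriers, the first reaction's less the second's, is -3.8 kcal/mol in electronic energy and -19.8 kcal/mol in free energy (low modes after Grimme, 1 M): a change by -16.0 kcal/mol, made up of -4.5 from zero-point energy, +1.5 from the step to enthalpy, -14.9 from the step to free energy and +1.9 kcal/mol from the last step. The largest of the four parts is that of the step to free energy; the parts of the step to free energy and of the last step have opposite signs.

One cage goes in on the left of the board and two open-chain molecules on the right, and from enthalpy to free energy (harmonic, 1 atm) the second reaction's barrier shifts by +14.0 and the first reaction's by -0.9 kcal/mol; 14.9 kcal/mol lies between the two steps, and the higher one is the second reaction's.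

The cage is one molecule going in and still one structure at its saddle point. The first reaction: translation 0.0, rotation 0.0, vibrations -0.9 kcal/mol: together the step of -0.9 kcal/mol from enthalpy to free energy (harmonic, 1 atm). The imine and the amidine are two molecules going in and one structure at their saddle point. The second reaction: translation +10.7, rotation +5.8, vibrations -2.5 kcal/mol: together the step of +14.0 kcal/mol from enthalpy to free energy (harmonic, 1 atm). With the cage beside the imine and the amidine, of the two steps from enthalpy to free energy, the motion of whole molecules (translation and rotation) gives +16.5 in the second reaction and 0.0 kcal/mol in the first reaction: in the second reaction the vibrations give back a part of what the lost motion costs. Our pair puts one molecule against two, and as in 100 of 100 pairs of this kind, the reaction from two molecules has the higher step from enthalpy to free energy.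

Two molecules that move and turn freely become one structure at the saddle point; motions of whole molecules become vibrations, entropy is lost, and at 298.15 K that loss raises the free-energy barrier.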